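`C/[N:2]=[C:1](\c1ccc(F)cc1)[O:4][c:3]1ccccc1>>C[N:2]([C:1](c1ccc(F)cc1)=[O:4])[c:3]1ccccc1`
`CCC/[C:1](=[N:2]\C)[O:4][c:3]1ccccc1>>CCC[C:1]([N:2](C)[c:3]1ccccc1)=[O:4]`
Read from left to right, both reactions drawn here are of one class: each is a Chapman rearrangement.

The 4-fluorophenyl member and the propyl member share one core: C1 carries O4 by a single bond and N2 by a double bond, N2 bears a methyl group, and O4 bears an unsubstituted phenyl ring through its ring carbon C3. Each reactant is a phenyl imidate. The bond changes are the same in both members. The phenyl ring migrates from oxygen to nitrogen: C3-O4 breaks and the new bond C3-N2 forms. In the same step, C1-N2 drops to a single bond and O4-C1 rises to a double bond. The methyl group stays on N2. One group separates the two members, the third substituent on C1. In the 4-fluorophenyl member it is a benzene ring joined to C1 through one ring carbon, with fluorine on the ring carbon opposite; in the propyl member it is an unbranched chain of three carbons joined through its methylene end. The changed group thus stands on C1, an atom that keeps both its neighbours N2 and O4, and these two are the atoms that gain and lose the migrating ring. The products are tertiary amides: N2 carries the methyl group, the phenyl ring and C1, and C1 carries O4 as its carbonyl oxygen along with the 4-fluorophenyl group in the 4-fluorophenyl member and the propyl group in the propyl member.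

The zero of both barriers is the reactant at its lowest located minimum; each structure is optimised at B3LYP-D3(BJ)/def2-SVP, and the harmonic frequencies are computed on it at the same level; at 1.0 kcal/mol or less a gap counts as too close to call; every barrier below is computed at B3LYP-D3(BJ)/def2-SVP in the gas phase; for the free energies every molecule counts as an ideal gas at 1 atm and 298.15 K. In electronic energy the barrier is 39.4 kcal/mol for the 4-fluorophenyl member and 40.9 kcal/mol for the propyl member; the 4-fluorophenyl member's is the lower by 1.5 kcal/mol. In free energy the calculation gives 38.3 kcal/mol for the 4-fluorophenyl member and 39.1 kcal/mol for the propyl member; with 0.8 kcal/mol between the two, the barriers are too close to call. The change from electronic energy to free energy moves the 4-fluorophenyl member's barrier by -1.1 kcal/mol and the propyl member's by -1.8 kcal/mol; with its sign, as the propyl member's barrier less the 4-fluorophenyl member's, the gap reads +1.5 kcal/mol and then +0.8 kcal/mol: a move of 0.7 kcal/mol. With 178 pairs of 132 reactions of this class counted, a single barrier moves by a median of 1.0 kcal/mol, the gap of a pair by a median of 0.5 kcal/mol, signs left aside; eight of ten gaps keep within 0.9 kcal/mol; among the 99 pairs with a called gap in electronic energy the order is the same in free energy for 79, the other way round for none and too close to call for 20; this pair is among those counted. For a further pair of this class, what the gap is in electronic energy serves as the estimate in free energy, and 0.9 kcal/mol is what eight of ten keep within; the barriers themselves move at least twice as far: 1.0 kcal/mol in the median against 0.5 kcal/mol; these numbers leave aside how near the harmonic treatment comes to the truth. This pair's gap moves by 0.7 kcal/mol, within the 0.9 kcal/mol that eight of ten keep; the pair's order, called in electronic energy, comes too close to call in free energy.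

How often such an estimate holds was counted on some computed cases of the class; for further cases it may hold less often.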